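We start with the ring on the board, `C[C@@H:2]1[CH:3]=[C:6](C(F)(F)F)[CH2:9][C:5](=O)[O:4]1`. It has six members: C2, C3, C6, C9, C5 and O4. C2 carries a methyl group and one hydrogen, and it is bonded to the ring oxygen O4. C5 is the carbonyl carbon of the ester group, bonded to O4 on one side and to the methylene carbon C9 on the other. C6 holds the trifluoromethyl group and is joined to C3 by the ring's double bond.

Now we draw the whole step: `C[C@@H:2]1[CH:3]=[C:6](C(F)(F)F)[CH2:9][C:5](=O)[O:4]1>>C/[CH:2]=[CH:3]\[C:6](C(F)(F)F)=[CH2:9].O=[C:5]=[O:4]`. As drawn, from left to right, this step is a retro-hetero-Diels-Alder loss of carbon dioxide from a 3,6-dihydro-2-pyranone to a diene.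

Let us walk round the ring. Two bonds break, C9-C5 and C2-O4. C9-C6 rises to a double bond, C3-C2 rises to a double bond, and C6-C3 drops to a single bond. O4-C5 gains double-bond character, and C5 leaves with its two oxygens as carbon dioxide.

The saddle point and the minima on both sides were optimised at B3LYP-D3(BJ)/def2-SVP. Every other level here is a single point on those geometries. That leaves us three questions. How high is the barrier at the geometry's own level? What do the two single points give for this saddle point? And how far does each stand from the geometry's own level?

Barriers are counted from the reactant at its lowest located minimum; unless something else is named they are given in electronic energy, in the gas phase, at B3LYP-D3(BJ)/def2-SVP. For our saddle point, the calculation finds a barrier in electronic energy above the reactant at its lowest located minimum at B3LYP-D3(BJ)/def2-SVP in the gas phase that comes to 45.9 kcal/mol. The first single point gives a barrier in electronic energy above the reactant at its lowest located minimum at B3LYP-D3(BJ)/6-31G(d)//B3LYP-D3(BJ)/def2-SVP in the gas phase that comes to 45.0 kcal/mol. The second single point comes out with a barrier in electronic energy above the reactant at its lowest located minimum at M06-2X/def2-TZVP//B3LYP-D3(BJ)/def2-SVP in the gas phase that comes to 53.7 kcal/mol.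

Now we turn to the two ends of the arrow, with the saddle point left aside. Between the two sides of the step we have a 6.4 kcal/mol reaction energy in electronic energy between the separate, relaxed molecules of the two sides at B3LYP-D3(BJ)/def2-SVP in the gas phase. The first single point brings a 7.4 kcal/mol reaction energy in electronic energy between the separate, relaxed molecules of the two sides at B3LYP-D3(BJ)/6-31G(d)//B3LYP-D3(BJ)/def2-SVP in the gas phase. The second brings a 5.1 kcal/mol reaction energy in electronic energy between the separate, relaxed molecules of the two sides at M06-2X/def2-TZVP//B3LYP-D3(BJ)/def2-SVP in the gas phase.

Back to the barrier, for the shifts, in the same order. For the first of the two single points, going from B3LYP-D3(BJ)/def2-SVP to B3LYP-D3(BJ)/6-31G(d)//B3LYP-D3(BJ)/def2-SVP, in electronic energy in the gas phase, moves the barrier, counted from the reactant at its lowest located minimum, by 0.9 kcal/mol, which counts as about the same. And for the second, going from B3LYP-D3(BJ)/def2-SVP to M06-2X/def2-TZVP//B3LYP-D3(BJ)/def2-SVP, in electronic energy in the gas phase, raises the barrier, counted from the reactant at its lowest located minimum, by 7.8 kcal/mol.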